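Look at this drawing of compound P: `COc1cc[c:5]([F:2])[c:3](-[c:1]2[cH:4]ccc(Oc3ccc(N4CCC[C@H]4CC(=O)O)cc3)[c:8]2C)[cH:7]1`. Begin at the carboxylic acid and walk inward. A methylene group leads you to a pyrrolidine ring, the ring nitrogen sits on a benzene ring, and an ether oxygen carries you across to the benzene ring that holds C1. The oxygen lands on the ring carbon beside C8. C1 is bonded to C3, which belongs to a benzene ring with a methoxy group on the carbon beside C7. What stands around that bond? Of the four atoms beside the axis of compound P, C7 bears a hydrogen, C5 bears a fluorine, C4 bears a hydrogen and C8 bears a methyl group. Where do the numbers in this lesson come from? The neural network potential OrbMol v2 supplied both energies and geometries.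

Now take compound Q: `CC(C)c1nnc2n1c[c:13](F)[c:11](-[c:16]1[cH:12]c(C(=O)NC3CC3)cc(F)[c:14]1[CH3:15])[c:10]2[F:9]`. Start at the isopropyl group and step onto a triazole ring, which is fused to a pyridine ring. C11 of that pyridine ring is bonded to C16 of a benzene ring. That benzene ring has a cyclopropyl amide on the carbon beside C12 and a fluorine on the carbon beside C14. Around C16-C11 of compound Q, C12 bears a hydrogen, C14 bears a methyl group, C10 bears a fluorine and C13 bears a fluorine.

Here is compound R: `CC1(C)C(=O)Nc2c[c:21](F)[c:22](-[c:24]3[n:17]([CH3:20])c(C#N)c[cH:23]3)[cH:19]c21`. Start at the carbon with its pair of methyl groups, inside a lactam ring fused to a benzene ring. Follow that benzene ring round to C22, which is bonded to C24 of a pyrrole ring. The pyrrole has a nitrile on the carbon beside N17. Next to the axis of compound R, C21 bears a fluorine, C19 bears a hydrogen, N17 bears a methyl group and C23 bears a hydrogen.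

You now have the whole set in front of you. Each shows the passage of two linked aromatic rings through a common plane. How do the barriers rank? Walk each passage before you answer, and begin with the methyl-bearing ring of the ether. Who meets whom on the way through? Going through the plane brings C5 of compound P past C4 and C7 past C8. The twist of one ring against the other of compound P goes from about 60° in the form it leaves to 3° in the transition state and to about 65° in the form it reaches. Where C5 of compound P passes C4, F2···H4 closes to 1.92 Å in the transition structure.

Turn to the fused ring system and its partner. Going through the plane brings C14 of compound Q past C10 and C12 past C13. In the form it leaves the angle between the two ring planes of compound Q is about 60°, at the transition state 4°, in the form it reaches about 60°. At the transition state, where C14 of compound Q meets C10, H15···F9 is down to 2.18 Å.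

Last comes the pyrrole. In the flat form of compound R N17 lines up with C19, and C23 with C21. The twist of one ring against the other of compound R is about 55° in the form it leaves, 0° at the saddle and about 55° in the form it reaches. At the saddle point, where N17 of compound R meets C19, H20···H19 is down to 2.03 Å.

Keep those contacts in mind as you read on. The potential mimics ωB97M-V/def2-TZVPD. What do the energies stand for? Take this in before you read any of them. The zero is the starting minimum, in gas-phase electronic energy. The pyrrole comes first, and there you meet a barrier of 5.3 kcal/mol for compound R. A single starting conformer stands behind each barrier. The ether-linked ring pair then presents a saddle point 12.8 kcal/mol above the start for compound P, and the fused ring system presents a 21.7 kcal/mol barrier for compound Q. Now check each end point against its start. The end of compound R lies at 0.0 kcal/mol against the start, which counts as level. End minus start of compound P comes to 0.6 kcal/mol, and the two count as level. The end of compound Q lies at 0.1 kcal/mol against the start, which counts as level. You can now settle the ranking. The barriers rise in the order compound R, compound P, compound Q. Look back along the drawings at the acid tail, the cyclopropyl amide and the lactam ring. These molecules differ in more than the groups next to the axis. Each of these paths carries the rings through the plane once. Each molecule has a single located transition state here, and more may exist.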